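`C[C:1]1(C)[CH:2]=[C:6](c2ccc(C#N)cc2)[CH:3]=[CH:5][S:7]1`

What does one para group, out on the phenyl ring at C6, do to the opening of this sulfur ring? Let us draw the 4-cyanophenyl member on the board: `C[C:1]1(C)[CH:2]=[C:6](c2ccc(C#N)cc2)[CH:3]=[CH:5][S:7]1>>C[C:1](C)=[CH:2]/[C:6](c1ccc(C#N)cc1)=[CH:3]\[CH:5]=[S:7]`. The 4-bromophenyl member is `CC1(C)C=C(c2ccc(Br)cc2)C=CS1`: a bromine stands where the cyano group stands, and nothing else differs.

Let us walk round the ring: S7, C1 with its two methyl groups, C2, C6, C3, C5, and back to S7, six atoms in all. S7-C1 breaks and the ring opens to a chain. Reading the two drawings, we see that C1-C2, C6-C3 and S7-C5 each rise to a double bond, while C2-C6 and C3-C5 each drop to a single bond. C6 carries the aryl group. It is two bonds from C1 and three from S7, and the group we changed sits on the para carbon of that aryl ring, on neither end of the breaking bond.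

We have three questions on the board. Does the barrier feel the change? Does the breaking bond look different at the saddle point? And does the place where the step ends shift?

Energies come in here, and we fix the convention once: what follows is electronic energy at ωB97M-V/def2-TZVP on geometries from B3LYP-D3(BJ)/def2-SVP in the gas phase wherever nothing else is named, with each barrier counted from the reactant at its lowest located minimum. Turning to the barrier, going from the 4-bromophenyl member to the 4-cyanophenyl member lowers the barrier in electronic energy above the reactant at its lowest located minimum at ωB97M-V/def2-TZVP//B3LYP-D3(BJ)/def2-SVP in the gas phase by 1.7 kcal/mol, from 32.0 kcal/mol to 30.3 kcal/mol.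

Now we put the two saddle points next to each other and look at S7-C1, the bond that breaks as drawn. To talk about how far a bond has come, we note that the bond orders are of Wiberg's kind, in the IAO basis, at B3LYP-D3(BJ)/def2-SVP. How long is S7-C1 at the saddle point in each member, and what share of its change has it made? The two members are about the same in the S7-C1 distance and the share of its change in bond order that S7-C1 has made, all at the transition state. Placed along the path, the transition state is late in both members.

Where does each step end, then, once the chain is open? The reaction energy in electronic energy between the separate, relaxed molecules of the two sides at ωB97M-V/def2-TZVP//B3LYP-D3(BJ)/def2-SVP in the gas phase for the 4-bromophenyl member, 21.2 kcal/mol, is higher than that for the 4-cyanophenyl member, 18.1 kcal/mol. We close by setting the barrier beside its counterpart from the geometry optimisation: the barrier in electronic energy above the reactant at its lowest located minimum at B3LYP-D3(BJ)/def2-SVP in the gas phase for the 4-cyanophenyl member, 21.7 kcal/mol, is lower than that for the 4-bromophenyl member, 23.6 kcal/mol.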